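`C=[C:6]=[CH:9]C.N[C:7]#[N:3]`

Bonds to keep straight for this step: C9-C7 forms and C6-N3 forms. Those are the two new bonds. Alongside them, C9-C6 drops to a single bond, and C7-N3 drops to a double bond.

The partners are `C=[C:6]=[CH:9]C` and `N[C:7]#[N:3]`. In the allene, C6 is the middle carbon and C9 is the end that carries the methyl group; the other end is a methylene group that stays out of the bond changes and remains doubly bonded to C6 in the product. In the second molecule, C7 is the nitrile carbon with the amino group on it, and N3 is the nitrile nitrogen. The product is `C=[C:6]1[N:3]=[C:7](N)[CH:9]1C`, a ring with four members: C6, N3, C7 and C9. The methylene group hangs off C6, the amino group off C7, the methyl group off C9.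

At the saddle point the reacting atoms C6, N3, C7 and C9 form a ring of four atoms. All geometries come from one optimisation level, B3LYP-D3(BJ)/def2-SVP, in the gas phase; every other level here is a single point on those structures.

Questions for my later self. How high is the barrier at the level of the geometries? What does the same step cost at the other three levels? Which way does each shift go, and by how much?

Convention before any energy: barriers are counted from the separated molecules; unless something else is named they are given in electronic energy, in the gas phase, at B3LYP-D3(BJ)/def2-SVP.

Starting with the geometry's own level, the calculation finds a 49.8 kcal/mol barrier in electronic energy above the separated molecules at B3LYP-D3(BJ)/def2-SVP in the gas phase. Next, the same functional and basis set with the dispersion correction left off: this single point has a 55.0 kcal/mol barrier in electronic energy above the separated molecules at B3LYP/def2-SVP//B3LYP-D3(BJ)/def2-SVP in the gas phase. On that correction itself, at B3LYP-D3(BJ)/def2-SVP, in electronic energy, the D3(BJ) dispersion term lowers the barrier, counted from the separated molecules, by 5.1 kcal/mol.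

Then the two levels with the other basis set. One of them yields a 55.6 kcal/mol barrier in electronic energy above the separated molecules at M06-2X/def2-TZVP//B3LYP-D3(BJ)/def2-SVP in the gas phase. As for its shift, set against B3LYP-D3(BJ)/def2-SVP, M06-2X/def2-TZVP//B3LYP-D3(BJ)/def2-SVP raises the barrier, counted from the separated molecules, by 5.8 kcal/mol, both in electronic energy in the gas phase.

The remaining level comes out with a 55.7 kcal/mol barrier in electronic energy above the separated molecules at ωB97M-V/def2-TZVP//B3LYP-D3(BJ)/def2-SVP in the gas phase. For the shift here, set against B3LYP-D3(BJ)/def2-SVP, ωB97M-V/def2-TZVP//B3LYP-D3(BJ)/def2-SVP raises the barrier, counted from the separated molecules, by 5.8 kcal/mol, both in electronic energy in the gas phase.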